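A: The forecaster judged the alkyne essentially unactivated on sight.

B: Show me the reaction.

A: As drawn: `S(C[C:4]#[CH:7])c1nc(NC(Nc2ccc(Cl)c(c2)C(F)(F)F)=O)sn1.c1cc(ccc1C[N:1]=[N+:2]=[N-:6])F>>[cH:7]1[n:1](Cc2ccc(F)cc2)[n:2][n:6][c:4]1CSc1nc(NC(Nc2cc(c(cc2)Cl)C(F)(F)F)=O)sn1`.

B: What class of step is that?

A: This is a cycloaddition of an azide to a terminal alkyne that gives the 1,4-triazole. Two new bonds form, C7-N1 and C4-N6. The product holds a five-membered ring. The forecaster was given the structures, the bonds that change, the method and the questions, and no number.

B: What lay behind the judgement on the alkyne?

A: The forecaster reasoned that the sulfur sat one methylene away from C4 and would offer only a mild inductive pull. It argued that the electron-poor thiadiazole would be too remote to lower the alkyne acceptor orbital much.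

B: What did it make of the azide?

A: The forecaster judged the benzyl group an ordinary alkyl-type substituent. It expected little effect from the fluorine on the ring.

B: And the height of the barrier?

A: The forecaster expected a barrier typical of simple alkyl azides with simple terminal alkynes. It reasoned that both partners would need considerable distortion before any gain from bonding. It also expected some contact between the partners to be given up in the tight geometry, which would add to the barrier.

B: What about the two new bonds?

A: The forecaster reasoned that C7 carried only hydrogen and that its bond to N1 could advance further. It expected the substituent on C4 to hold back the bond to N6. It expected C7-N1 to be the shorter of the two at the transition state.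

B: Then let us have the calculation. What stands behind its numbers?

A: The source of the energies and geometries is OrbMol v2, which is a neural network potential. The potential approximates ωB97M-V/def2-TZVPD. Geometries and energies both include a correction from a small network trained on similar steps at the potential's target DFT level. Barriers count from the two partners' complex, in gas-phase electronic energy.

B: How high is the climb?

A: This step has a barrier that comes to 22.7 kcal/mol; the blind guess of 23.0 kcal/mol for the barrier ended up 0.3 kcal/mol too high. Only one starting arrangement and conformer of the partners was followed.

B: And the energy of the whole step?

A: The step comes with a -71.4 kcal/mol reaction energy from one end of the path to the other. Next come the bonds. GFN2-xTB yielded both the charges and the Wiberg bond orders.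

B: What do the bonds look like at the saddle point?

A: The saddle point shows a C7-N1 bond order of 0.26 at the saddle point and a C4-N6 bond order of 0.25. Beside them stand a C7-C4 bond order of 2.57, an N1-N2 bond order of 1.46 and an N2-N6 bond order of 2.10.

B: Now the lengths. What do the new bonds measure in the product?

A: The product has a C7-N1 length of 1.35 Å at the product end of the path and C4-N6 at 1.36 Å at the path's product end.

B: And C7-N1 at the saddle?

A: The computed structure shows C7-N1 of length 2.13 Å at the saddle point; the guess of 2.12 Å for C7-N1 proved 0.01 Å too short.

B: And its partner, C4-N6?

A: That same structure has a C4-N6 separation of 2.17 Å in the transition state; the guess of 2.24 Å for C4-N6 was 0.07 Å too long.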